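`c1cncc(C[C:5](Cc2cccnc2)=[O+:8][O-:7])c1`

Two methylene groups sit on C5, the reacting carbon of the step `c1cncc(C[C:5](Cc2cccnc2)=[O+:8][O-:7])c1>>c1cncc(C[C:5]2(Cc3cccnc3)[O:7][O:8]2)c1`, and each of them carries a pyridine ring, attached through a ring carbon two bonds away from the ring nitrogen.

The step drawn here, read from left to right, is a closure of a carbonyl oxide to a dioxirane.

What is the molecule on the left? Its reacting part is a chain of three atoms, C5, O8 and O7, with O8 in the middle. C5 has a double bond to O8. O8 bears a formal positive charge and O7, at the end of the chain, a formal negative charge. The two charges stand on adjacent atoms, and the molecule as a whole is neutral.

What is the molecule on the right? It is again a single neutral molecule, made of the same atoms. C5, O7 and O8 now make up a three-membered ring, and neither oxygen carries a formal charge.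

Which bonds change? O7 is joined to C5, so C5-O7 forms and the ring closes. C5-O8 drops to a single bond. One bond is new on the right, and none is gone.

What does this do to C5? As drawn, C5 has three neighbours on the left and four on the right, and every bond it has on the right is a single bond. The two arms on C5 are identical on both sides of the drawing.

A single level serves throughout, B3LYP-D3(BJ)/def2-SVP in the gas phase, for geometries and harmonic frequencies too; for both reaction energies the reactant side's energy is taken off the product side's: a difference between the reactant and the product, each at its lowest located minimum; in this class one molecule becomes another; each species counts as an ideal gas at 1 atm, 298.15 K; what is called the entropy term is minus the temperature times the change of entropy: plus where entropy is lost, minus where it is gained.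

A correction of +0.7 kcal/mol leads from this step's reaction energy of -18.2 kcal/mol in electronic energy to -17.5 kcal/mol in free energy.

The entropy term alone comes to +0.5 kcal/mol: as many molecules leave as entered, and what changes is mostly vibration; the remaining +0.2 kcal/mol of the correction comes from zero-point energy and thermal enthalpy.

Whatever the class, over 17,607 computed steps in which one molecule becomes another, the largest with 26 non-hydrogen atoms, the median correction is +0.1 kcal/mol, four in five from -1.6 kcal/mol to +3.1 kcal/mol; for any such step of a class not counted here the rule by the count of molecules lets the electronic reaction energy stand as the estimate; margin 3.0 kcal/mol.

Within the class, over 32 counted steps, the correction has its median at +1.1 kcal/mol; +0.3 kcal/mol to +1.6 kcal/mol holds four of five; this step lies inside that range.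

The reaction energy in free energy of a further step of this class is estimated as its electronic reaction energy plus 1.1 kcal/mol, the margin being 0.8 kcal/mol, and at least four in five of the counted corrections lie that near the median; both margins are on the correction between the two kinds of energy, neither on the level's own error; 0.8 kcal/mol on a median correction of 1.1 kcal/mol: more than half: what the class adds for a further step is the direction of the correction more than a number.

This step by the count of molecules: -18.2 kcal/mol unchanged, against -17.5 kcal/mol from the calculation, a gap of 0.7 kcal/mol, inside the count's margin of 3.0 kcal/mol.

The class's rule, worked likewise: -18.2 kcal/mol plus 1.1 kcal/mol gives -17.1 kcal/mol, and that lies 0.4 kcal/mol from the computed -17.5 kcal/mol, inside the class's margin of 0.8 kcal/mol; the nearer estimate is the class's.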